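Notes to self on the diazo pair. Start from the drawing: `[CH2:5]=[N+:8]=[N-:7].COC(OC)[C:4]#[CH:6]>>COC(OC)[C:4]1=[CH:6][N:7]=[N:8][CH2:5]1`. That is the hydrogen member. C5 is the diazo carbon and carries two hydrogens, N8 is the central nitrogen and N7 the terminal one. The alkyne `[CH:6]#[C:4]C(OC)OC` has the dimethyl acetal group on C4 and a hydrogen on C6. In the methyl member the alkyne stays and the diazo partner is `C[CH:5]=[N+:8]=[N-:7]`. One hydrogen on C5 is swapped for a methyl group, directly on an atom that takes on a new bond. C5-C4 forms and N7-C6 forms, and the new bond at C5 goes to the carbon that bears the acetal.

The forecaster reasoned that a methyl group on C5 would raise the dipole's highest occupied orbital by donation. It thought the acetal would be only a weak acceptor, and it expected a small electronic gain from the methyl group. It expected the methyl group and the acetal to be brought close together at the forming C5-C4 bond, at a cost in energy. The forecaster argued that C5 would turn toward a tetrahedral center and that the methyl group would give up some of its stabilization of the planar dipole. The forecaster concluded that these penalties should outweigh the electronic gain. It expected the hydrogen member to have the lower barrier, and it guessed a size for the gap.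

Energies next: unless the sentence names something else, read every energy as electronic energy at ωB97M-V/def2-TZVP on geometries from B3LYP-D3(BJ)/def2-SVP in the gas phase and every barrier as measured from the separated molecules. On the order of the two barriers, the blind forecast that the hydrogen member would have the lower barrier does not hold: the barrier in electronic energy above the separated molecules at ωB97M-V/def2-TZVP//B3LYP-D3(BJ)/def2-SVP in the gas phase for the hydrogen member, 13.9 kcal/mol, is higher than that for the methyl member, 11.1 kcal/mol. The blind forecast of 2.0 kcal/mol for the gap by which the hydrogen member would lie below the other, both barriers taken in electronic energy above the separated molecules at ωB97M-V/def2-TZVP//B3LYP-D3(BJ)/def2-SVP in the gas phase, came out 4.8 kcal/mol too large. Read from one member to the other, the barrier in electronic energy above the separated molecules at ωB97M-V/def2-TZVP//B3LYP-D3(BJ)/def2-SVP in the gas phase of the methyl member lies 2.8 kcal/mol below that of the hydrogen member.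

Now the transition states, where the reacting atoms form a ring of five atoms in each member. Charges are IAO charges and bond orders are Wiberg bond orders in the IAO basis, at B3LYP-D3(BJ)/def2-SVP. The methyl group sits on C5. The atom to ask about next is C5 itself. Here the charge on C5 at the transition state of the methyl member, -0.12 e, is more positive than that at the transition state of the hydrogen member, -0.28 e. Turning to the two forming bonds and the atoms at their other ends, the two members are about the same in the mean share of their change in bond order that the two forming bonds have made, the charge on N7, the charge on C4, the charge on C6 and the synchronicity, all at the transition state. As for the place on the path, the transition state is early in both members.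

Each step ends at a five-membered ring, `COC(OC)C1=CN=NC1` for the hydrogen member and `COC(OC)C1=CN=N[C@H]1C` for the methyl member. Between these two end points, the reaction energy in electronic energy between the separate, relaxed molecules of the two sides at ωB97M-V/def2-TZVP//B3LYP-D3(BJ)/def2-SVP in the gas phase for the methyl member, -61.8 kcal/mol, is lower than that for the hydrogen member, -59.3 kcal/mol. Last for these notes, the two barriers from the method behind the geometries: the barrier in electronic energy above the separated molecules at B3LYP-D3(BJ)/def2-SVP in the gas phase for the methyl member, 7.4 kcal/mol, is lower than that for the hydrogen member, 10.1 kcal/mol.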